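Start with what is drawn. The first reactant, `CO[NH:2][N:1]=[CH2:7]`, has a terminal methylene carbon C7 double-bonded to N1. N1 is joined to N2, and N2 carries the hydrogen H2 and a methoxy group. The second reactant, `[CH2:8]=[CH2:3]`, is a plain two-carbon alkene made of C3 and C8, with nothing but hydrogen on either carbon.

Which bonds must change to reach `CO/[N:2]=[N:1]\[CH2:7][CH2:3][CH3:8]`? C7-C3 forms and C8-H2 forms. N2-H2 breaks. In the drawing C7-N1 drops to a single bond, N2-N1 rises to a double bond, and C3-C8 drops to a single bond. The reacting atoms C7, N1, N2, H2, C8 and C3 close a ring of six atoms at the transition state.

What would one expect from these structures alone? The forecaster reasoned that the alkene offers nothing to stabilise a separate intermediate, so the path should run in a single smooth stage. The forecaster argued that the lone pair on N2 pushes density through N1 onto C7, and that the methoxy oxygen adds a further donor pair. An alkene without activating groups should keep the barrier from being small, while the donor nitrogen was expected to bring it under that of an all-carbon analogue. The forecaster thought that C7 is the electron-rich end, so the carbon-carbon bond should be made ahead of the hydrogen transfer. The transition state was expected to be central on the path.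

Two conventions are needed to follow the path. For the energies, unless something else is named, an energy here is an electronic energy at B3LYP-D3(BJ)/def2-SVP in the gas phase, and a barrier is counted from the complex of the two partners. For the bonds, charges are IAO charges and bond orders are Wiberg bond orders in the IAO basis.

Where do the atoms stand at the reactant end of the stretch? The things to look at are the two new contacts and the bond that still holds H2 on N2: at 2% of the stretch of the path in which the bonds change the electronic energy at B3LYP-D3(BJ)/def2-SVP in the gas phase is 14.9 kcal/mol above the complex of the two partners, with C8-H2 at 1.99 Å (bond order 0.05), C7-C3 at 2.53 Å (0.07), N2-H2 at 1.05 Å (0.83).

How high is the top? The calculation finds a barrier of 26.5 kcal/mol in electronic energy above the complex of the two partners at B3LYP-D3(BJ)/def2-SVP in the gas phase. On the same geometry the second level yields a barrier of 30.9 kcal/mol in electronic energy above the complex of the two partners at ωB97M-V/def2-TZVP//B3LYP-D3(BJ)/def2-SVP in the gas phase. On the height, the blind forecast of 27.0 kcal/mol for the barrier in electronic energy above the complex of the two partners at B3LYP-D3(BJ)/def2-SVP in the gas phase lies 0.5 kcal/mol over the calculated value and counts as a hit.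

Where on the path does that top lie? Counted along the bond changes, the transition state lies at 36% of the stretch of the path in which the bonds change. The blind forecast that the transition state would be central does not hold: judged by how far the bond changes have come, the transition state is early.

Do the two new bonds change one after the other? In the optimised saddle point, at the transition state, C8-H2 and C7-C3 are about equally far along. As to the sequence, the blind forecast that C7-C3 would change before C8-H2 along the path stays open: the calculation does not settle it.

Is there any break in the course of the path? Concerning its shape, the forecast that the path would run in one stage holds: the path runs in one stage.

What remains is the product end, where the question is how close C7 and C3 have come and how distant H2 is from N2: at 96% of the stretch of the path in which the bonds change the electronic energy at B3LYP-D3(BJ)/def2-SVP in the gas phase is 15.1 kcal/mol below the complex of the two partners, with C8-H2 at 1.10 Å (bond order 0.92), C7-C3 at 1.77 Å (0.91), N2-H2 at 1.93 Å (0.04).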